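`O=c1o[cH:1][c:3](C(F)(F)F)[cH:6][cH:4]1.O=[N+]([O-])c1ccc([C:5]#[CH:8])cc1>>O=C1O[C@H:1]2[C:3](C(F)(F)F)=[CH:6][C@@H:4]1[CH:8]=[C:5]2c1ccc([N+](=O)[O-])cc1`

`O=c1o[cH:1][c:3](C(F)(F)F)[cH:6][cH:4]1.CS[C:5]#[CH:8]>>CS[C:5]1=[CH:8][C@H:4]2C(=O)O[C@@H:1]1[C:3](C(F)(F)F)=[CH:6]2`

The two reactions shown share their class: either one, taken from left to right as drawn, is a Diels-Alder reaction of a 2-pyrone with an alkyne.

The 4-nitrophenyl member and the methylthio member start from one and the same ring, a pyrone whose six ring atoms run from the carbonyl carbon through the ring oxygen to C1, C3, C6 and C4, with a trifluoromethyl group on C3. Its partner on the left-hand side is in each case an alkyne with the triple bond C8-C5 and a hydrogen on C8. The one group changed from member to member is the group on C5: a 4-nitrophenyl group, joined through a ring carbon, in the 4-nitrophenyl member, and a methylthio group, joined through its sulfur, in the methylthio member. The right-hand side of each reaction is a single molecule. It has two bonds that the left-hand side lacks: C4-C8 forms and C1-C5 forms. No bond between labelled atoms is gone. C4-C6 drops to a single bond, and C3-C1 drops to a single bond. C3-C6 rises to a double bond. C8-C5, triple on the left-hand side, is a double bond on the right-hand side. A new ring closes through C1, C3, C6, C4, C8 and C5. On the left-hand side the changed group sits on C5, one end of the triple bond. On the right-hand side it sits on that same atom, an end of the new bond C1-C5, and thus directly on an atom whose bonds change, next to C1 and C8.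

In the solvent model no structure is relaxed again: reactants and products stand as optimised in the gas phase; the level B3LYP-D3(BJ)/def2-SVP and electronic energy are common to the four reaction energies; a reaction energy is, for both members, the difference between the separate, relaxed molecules of the two sides, left-hand side subtracted from right-hand side; reaction energies are ranked with their signs, the more negative being the lower, and not ranked at 1.0 kcal/mol or less apart.

Taken in the gas phase, the reaction energy is -38.7 kcal/mol in the 4-nitrophenyl member's case and -41.4 kcal/mol in the methylthio member's: a difference of 2.7 kcal/mol, and the methylthio member lies lower.

The 4-nitrophenyl member's reaction energy in a conductor-like polarizable continuum model of acetonitrile amounts to -38.3 kcal/mol, the methylthio member's to -40.2 kcal/mol; the two differ by 1.9 kcal/mol, with the methylthio member the lower.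

The methylthio member's reaction energy less the 4-nitrophenyl member's equals the energy of an exchange on paper, in which the methylthio member's reaction runs forwards and the 4-nitrophenyl member's backwards.

On going from the gas phase to the conductor-like model of acetonitrile the reaction energy of the 4-nitrophenyl member shifts by +0.4 kcal/mol, the one of the methylthio member by +1.2 kcal/mol; the difference reads -2.7 kcal/mol in the gas phase and -1.9 kcal/mol in the conductor-like model of acetonitrile and so changes by 0.8 kcal/mol.

Within the class (533 counted pairs from 315 reactions), this change of medium shifts a reaction energy by 2.0 kcal/mol and the difference within a pair by 0.5 kcal/mol, median sizes; in eight pairs out of ten the difference changes by at most 0.9 kcal/mol; 414 pairs can be ranked in the gas phase, and in the conductor-like model of acetonitrile the ranking is unchanged in 383, reversed in none and lost, as too close, in 31; this pair is part of that count.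

Given a further pair from this class, take the difference in the conductor-like model of acetonitrile to be its value in the gas phase: within 0.9 kcal/mol of that value eight times out of ten; in 383 of the 414 ranked pairs the lower member stays the same; for a single reaction energy the median shift is 2.0 kcal/mol, two times the difference's 0.5 kcal/mol or more; what is measured is the change of medium, not the error of the continuum model.

This pair's own difference changes by 0.8 kcal/mol between the two settings, within the rule's 0.9 kcal/mol; the methylthio member stays the lower member, in the gas phase and in the conductor-like model of acetonitrile.

How often such an estimate holds was counted on some computed cases of the class; for further cases it may hold less often.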